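`FC(F)(F)[C:4]1=[CH:1][CH2:7]C[CH2:9]1`

What changes between the reacting atoms of this trifluoromethyl-bearing ring, and what barrier does the step carry? The trifluoromethyl group sits on C4, one end of the ring double bond, and C1, the other end, bears one hydrogen. C4 is bonded directly to C9 and is separated from C7 by C1. C7 and C9 are both methylene carbons: C7 bears H7 and one further hydrogen, and C9 bears H9 and one further hydrogen. Neither H7 nor H9 stands on a carbon of the double bond. The reaction as drawn is `FC(F)(F)[C:4]1=[CH:1][CH2:7]C[CH2:9]1>>FC(F)(F)[C:4]1=[CH:9]C[CH:7]=[CH:1]1.[H][H]`. The step drawn here, read from left to right, is a loss of dihydrogen from a five-membered ring (a 1,4-elimination across the ring).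

The reactant `FC(F)(F)[C:4]1=[CH:1][CH2:7]C[CH2:9]1` is a cyclopentene with a trifluoromethyl group as its one substituent, and its ring has five carbon atoms. A third methylene carbon, unlabelled, links C7 to C9, and none of its bonds changes. The three fluorines and the carbon that bears them likewise stand outside the list of changing bonds. Two bonds to hydrogen break, H7-C7 and C9-H9, and one bond forms, H7-H9, which gives dihydrogen, `[H][H]`. In the ring, C1-C4 drops to a single bond. C7-C1 rises to a double bond, and C4-C9 rises to a double bond. What is new in the ring product `FC(F)(F)[C:4]1=[CH:9]C[CH:7]=[CH:1]1` is its cyclopentadiene skeleton: C7 and C9 now bear one hydrogen each, and the single bond C1-C4 joins the two double bonds.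

Counted from the reactant at its lowest located minimum: electronic energies, gas phase, geometries from B3LYP-D3(BJ)/def2-SVP throughout. This step's barrier reads 62.2 kcal/mol at B3LYP-D3(BJ)/def2-SVP and 62.5 kcal/mol at B3LYP-D3(BJ)/def2-TZVP, a move by +0.3 kcal/mol. Its class, 149 steps computed alike, has a median of +0.9 kcal/mol for that change, with eight of ten from +0.3 kcal/mol to +1.7 kcal/mol: this step lies at the lower edge of that span. The barrier at B3LYP-D3(BJ)/def2-SVP with the class's median added came within 0.8 kcal/mol of the barrier at B3LYP-D3(BJ)/def2-TZVP in eight of ten or more of these steps: allow for as much on a next step of the class. Held against this step: the sum, 63.1 kcal/mol, lies 0.6 kcal/mol from the barrier at B3LYP-D3(BJ)/def2-TZVP, 62.5 kcal/mol: inside the allowance.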